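In `N#CC/[CH:3]=[CH:2]/[CH2:1][SiH3:8]>>N#CC[C@H:3]([CH:2]=[CH2:1])[SiH3:8]` the bond to make is Si8-C3 and the bond to break is Si8-C1. The step drawn here, read from left to right, is a 1,3-silyl shift of an allylsilane.

The reactant is an open chain with no formal charge on any atom. Read from the nitrile end, a cyano group sits on a methylene, and that methylene is attached to C3. C3 is double-bonded to C2, C2 is single-bonded to C1, and C1 is a methylene carrying the silyl group. C3 and C2 each carry one hydrogen. The double bond is drawn trans, with the cyanomethyl group on C3 and the C1 methylene on C2 on opposite sides of it. Si8 carries three hydrogens on both sides of the arrow, and its one bond to carbon changes its place: the silyl group is lost from C1 and is found on C3, two carbons along the chain.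

Two further bonds change in the same step, both in the carbon chain. C1-C2 rises to a double bond. C2-C3 drops to a single bond. The cyano group and the methylene that holds it have no bond among the changes.

The product is an isomer of the reactant, again an open chain. New in it are a vinyl group with C1 as its methylene end, and a stereocentre at C3, drawn with one defined configuration. C3 now bears one hydrogen, the silyl group, the vinyl group and the cyanomethyl group.

Geometries from B3LYP-D3(BJ)/def2-SVP; on them electronic energies in the gas phase, barriers from the reactant at its lowest located minimum. From B3LYP/def2-SVP to B3LYP-D3(BJ)/def2-SVP this step's barrier goes from 52.5 kcal/mol to 51.5 kcal/mol: by -1.0 kcal/mol. Among the 138 steps of its class computed alike the median move is -1.6 kcal/mol; between -2.6 kcal/mol and -0.4 kcal/mol lie eight of ten: this step lies inside that span. Add the class's median to a barrier at B3LYP/def2-SVP: in eight of ten or more of these steps the sum lay within 1.2 kcal/mol of the barrier at B3LYP-D3(BJ)/def2-SVP; on a next step of the class allow for as much. For this step the sum is 50.9 kcal/mol and the barrier at B3LYP-D3(BJ)/def2-SVP 51.5 kcal/mol: 0.6 kcal/mol apart, within the allowance; with nothing added the two barriers lie 1.0 kcal/mol apart; this step is one of the 138 steps counted.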